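The question is this: in the reaction `CO[C:8]([O:9][C@H:7](Cl)[CH:1]=[CH2:5])=[CH2:6]>>CO[C:8](=[O:9])[CH2:6][CH2:5]/[CH:1]=[CH:7]\Cl`, which bonds are made and broken, what sits at the reacting atoms, and how high is the barrier of the step?

C6-C5 has to be made and O9-C7 has to be broken. As drawn, from left to right, this step is a Claisen-type [3,3]-sigmatropic rearrangement of an allyl vinyl or allyl aryl ether, sulfide or amine.

The reactant `[CH2:5]=[CH:1][C@@H:7](Cl)[O:9][C:8](=[CH2:6])OC` is an open chain built around the ether oxygen O9. On one side of O9 stands C8, which bears a methoxy group and holds the terminal methylene carbon C6 by a double bond; with two oxygens on it and that double bond, C8 is the central carbon of a ketene acetal. On the other side of O9 stands C7, a stereocentre as drawn, which bears chlorine, one hydrogen and a vinyl group made of C1 and C5, with C5 as its methylene end. The two carbons that have to meet are therefore both methylene ends, C6 and C5. The methoxy group stays on C8 and the chlorine stays on C7.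

C6-C5 forms as a new carbon-carbon single bond, and O9-C7 breaks. C8-O9 rises to a double bond, and C6-C8 drops to a single bond. C7-C1 rises to a double bond, and C1-C5 drops to a single bond. In the calculation, the six reacting atoms C1, C5, C6, C8, O9 and C7 form a ring at the saddle point, in a boat shape.

What is new in the product `CO[C:8](=[O:9])[CH2:6][CH2:5]/[CH:1]=[CH:7]\Cl`, again an open chain, is a methyl ester at C8, with O9 as its carbonyl oxygen, and an alkene between C7 and C1. C7 now bears chlorine and one hydrogen and is no stereocentre, and as drawn the chlorine and C5 stand cis across the C7-C1 double bond.

Both barriers are electronic energies in the gas phase, counted from the reactant at its lowest located minimum, on geometries from B3LYP-D3(BJ)/def2-SVP. At B3LYP-D3(BJ)/def2-SVP this step's barrier is 25.8 kcal/mol, at ωB97M-V/def2-TZVP 30.9 kcal/mol: a move by +5.1 kcal/mol. The 2,091 steps of its class computed alike show +6.1 kcal/mol in the median for that change, eight of ten between +4.8 kcal/mol and +7.6 kcal/mol: this step lies inside that span. For a next step of this class computed alike: add the class's median to the barrier at B3LYP-D3(BJ)/def2-SVP and allow for 1.5 kcal/mol: so near the sum came to the barrier at ωB97M-V/def2-TZVP in eight of ten or more of these steps. This step's own sum, 31.9 kcal/mol, misses its barrier at ωB97M-V/def2-TZVP by 1.0 kcal/mol: within the allowance.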